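The forecaster could see the drawn structures and which bonds change, and it could see no number from the calculation. The step as drawn is `c1c(/[N:5]=[CH:3]/c2nc3c(=O)n(c(=O)n(c3[nH]c2=O)C)C)ccc(c1)F.O=[C:10]([OH:4])[C@H]1[N:1](CCC1)/[CH:9]=[CH:8]/C>>[C@H:8](/[CH:9]=[N+:1]1\CCC[C@H]1[C:10]([O-:4])=O)(C)[C@@H:3](c1nc2c(n(c(=O)n(c2[nH]c1=O)C)C)=O)[NH:5]c1ccc(F)cc1`. The change drawn is an addition of a proline enamine to an imine.

Reading the drawing as a chemist, I begin with the substrate, which has C3 double-bonded to N5. C3 sits on a fused ring system with three carbonyl groups, and N5 carries a fluorinated benzene ring. The propanal proline enamine has C8 double-bonded to C9, a methyl group on C8, and N1 on C9. N1 belongs to the proline ring, whose acid group holds the proton H4 on O4. Across the step, C3-C8 forms, N5-H4 forms and H4-O4 breaks. C9-C8 falls to a single bond, N1-C9 becomes double and C3-N5 becomes single. In the product N1 bears a formal positive charge and O4 a formal negative charge.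

The forecaster reasoned that C3 would be strongly electrophilic because of the ring with its carbonyl groups. It reasoned that the enamine would be a good donor with only one methyl group on C8. The forecaster expected a well-formed but long carbon-carbon bond at the saddle point. It expected N5 to become more basic as C3 accepts electrons. The forecaster reasoned that the proton would have to move substantially to keep the charges in check. It expected the proton to be in flight at the saddle point, with its bond to O4 clearly stretched. The forecaster reasoned that the acid would sit on N5 in the reactants. It expected free energy corrections to add little to the barrier.

Behind the energies and geometries stands a neural network potential named OrbMol v2. Barriers count from the partners' complex, in gas-phase free energy (298 K and 1 atm, low modes after Grimme), except where stated.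

The step as a whole comes to a -1.3 kcal/mol reaction energy from start to end of the path. The reactants face a 15.5 kcal/mol barrier. The blind guess of 13.0 kcal/mol for the barrier turned out 2.5 kcal/mol too low. One initial conformer stands behind the barrier.

Now for the geometry, beginning with the new carbon-carbon bond, where the calculation gives C3-C8 measuring 1.58 Å at the product end of the path and C3-C8 at 2.37 Å at the saddle. The forecast of 2.05 Å for C3-C8 turned out 0.32 Å too short.

Wiberg bond orders come from GFN2-xTB. The forming bond carries a bond order of 0.24 for C3-C8 at the saddle. Next to it, the former enamine unit shows a bond order of 1.49 for C9-C8 and a bond order of 1.33 for N1-C9. The imine and the acid group show a bond order of 1.42 for C3-N5 and a bond order of 1.45 for O4-C10.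

That leaves the proton. Its two bonds carry a bond order of 0.81 for N5-H4 and a bond order of 0.08 for H4-O4. On the nitrogen side the optimised structures have N5-H4 at 1.05 Å at the saddle and N5-H4 at 1.02 Å at the end of the path. On the oxygen side they have H4-O4 at 0.98 Å at the reactant end of the path and H4-O4 at 1.67 Å at the saddle point. The guess of 1.25 Å for H4-O4 came out 0.42 Å too short. The potential was fitted to ωB97M-V/def2-TZVPD. The energy of the saddle point was lowered by three tenths of a kcal/mol, to match DFT on similar steps.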